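`[N-:9]=[N+:6]=[O:7].C[C:4](C1CCC1)=[CH2:1]`

The bonds of this step change in a ring of five reacting atoms at the saddle point: O7, N6, N9, C1 and C4. The reaction as drawn is `[N-:9]=[N+:6]=[O:7].C[C:4](C1CCC1)=[CH2:1]>>C[C@@:4]1(C2CCC2)[O:7][N:6]=[N:9][CH2:1]1`. The step drawn here, read from left to right, is a 1,3-dipolar cycloaddition of nitrous oxide to an alkene. Nitrous oxide here is a chain of three atoms. N9 stands at one end and carries the formal negative charge, N6 stands in the middle and carries the formal positive charge, and O7 stands at the other end. Each end is double-bonded to N6. The alkene has its double bond between C4 and C1. C1 is a methylene end, with two hydrogens and no other group. C4 bears no hydrogen: it carries a methyl group and a cyclobutyl group, a carbon ring of four atoms joined to C4 through one of its ring carbons. Two bonds form: O7-C4 at the carbon with the two groups, and N9-C1 at the methylene end. C4-C1 drops to a single bond, and O7-N6 drops to a single bond. The product has a new ring of one oxygen, two nitrogens and two carbons, and it carries no formal charges. C4 now bears O7 and is a stereocentre, drawn as one configuration, and C1 now bears N9. Harmonic frequencies, geometries and energies all come from B3LYP-D3(BJ)/def2-SVP; ideal gases, 1 atm each, 298.15 K; both barriers are heights above the separated molecules; throughout this class two molecules meet at the saddle point. To reach a free energy of activation the electronic barrier is corrected for zero-point energy, for thermal enthalpy and, through minus the temperature times its change, for entropy. This step's barrier is 21.6 kcal/mol in electronic energy and 33.2 kcal/mol in free energy: a correction of +11.6 kcal/mol. The entropy term alone comes to +11.4 kcal/mol: at the saddle point two molecules move as one unit, and free motion has turned into vibration. +12.1 kcal/mol is the median correction over 284 of the class's steps, and +11.7 kcal/mol to +12.7 kcal/mol holds four in five of them; the step told here lies under that range. Add 12.1 kcal/mol to a further step's electronic barrier to estimate its barrier in free energy; of the class's counted steps at least four in five lay within the margin, 0.6 kcal/mol. Here: 33.7 kcal/mol by the sum, 33.2 kcal/mol by the calculation: 0.5 kcal/mol apart, inside the margin; the margin is the longer of that range's two sides from the median, so a step beyond the end nearer the median can still lie inside it.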